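Good morning, everyone; today we take one step and read it straight off the structures. Let us stand at the reactant end of the path, with the reaction as drawn: `Cc1cccc[n:6]1.C1CC[CH:1]([Br:7])C1>>Cc1cccc[n+:6]1[CH:1]1CCCC1.[Br-:7]`. Take the left-hand partner, `Cc1cccc[n:6]1`. You see a six-membered ring with one nitrogen in it and a methyl group on one ring carbon. That nitrogen is N6, bonded to two ring carbons, and the methyl group stands on one of these two carbons. Now the other partner, `[Br:7][CH:1]1CCCC1`. Here you see a five-membered ring of carbon atoms that carries one bromine. The bromine is Br7, and the ring carbon holding it is C1. Count the bonds at C1: two to ring carbons, one to hydrogen, one to Br7. Both partners are neutral as drawn, and N6 has no bond to any atom of the other partner. Now look at the right-hand side. In `Cc1cccc[n+:6]1[CH:1]1CCCC1` you find a formal positive charge on N6, and C1 still has its two ring carbons and its hydrogen, with N6 in place of Br7. Br7 stands alone as `[Br-:7]`. Both rings and the methyl group come through as drawn. You are left with two bonds to watch: N6-C1 forms and C1-Br7 breaks.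

As drawn, from left to right, this step is a Menshutkin-type alkylation of an azine at nitrogen by an alkyl halide.

A word on the numbers you are about to hear. Barriers are counted from the complex of the two partners; unless something else is named they are given in electronic energy, in a conductor-like polarizable continuum model of acetonitrile, at B3LYP-D3(BJ)/ma-def2-SVP (with p functions on hydrogen); the geometries were optimised in that medium too. Bond orders are Wiberg bond orders in the IAO basis.

Keep your eye on N6, C1 and Br7, and you find that at 24% of the stretch of the path in which the bonds change the electronic energy at B3LYP-D3(BJ)/ma-def2-SVP (with p functions on hydrogen) in a conductor-like polarizable continuum model of acetonitrile is 13.4 kcal/mol above the complex of the two partners, with N6-C1 at 2.69 Å (bond order 0.07), C1-Br7 at 2.48 Å (0.60).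

Where does the transition state lie? The transition state comes at 42% of the stretch of the path in which the bonds change. How high is the barrier? You are looking at a barrier of 15.7 kcal/mol in electronic energy above the complex of the two partners at B3LYP-D3(BJ)/ma-def2-SVP (with p functions on hydrogen) in a conductor-like polarizable continuum model of acetonitrile. Right beside it stands a barrier of 20.7 kcal/mol in electronic energy above the complex of the two partners at ωB97M-V/def2-TZVP//B3LYP-D3(BJ)/ma-def2-SVP (with p functions on hydrogen) in a conductor-like polarizable continuum model of acetonitrile.

Which bond is further along at that saddle point? At the transition state, N6-C1 is less advanced than C1-Br7. And how far have the bond changes come there? Judged by how far the bond changes have come at the transition state, 41% on average (under 40% early, over 60% late), the transition state is central; the per cent of the stretch says where it lies on the way, which is another measure.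

Do the two bonds change together, or one after the other? Along the path C1-Br7 changes before N6-C1. On the breaking side, C1-Br7 is half changed at 35% of the stretch of the path in which the bonds change. On the forming side, N6-C1 is half changed at 65% of that stretch.

Return once more to N6, C1 and Br7, and you find that at 51% of the stretch of the path in which the bonds change the electronic energy at B3LYP-D3(BJ)/ma-def2-SVP (with p functions on hydrogen) in a conductor-like polarizable continuum model of acetonitrile is 15.1 kcal/mol above the complex of the two partners, with N6-C1 at 2.36 Å (bond order 0.28), C1-Br7 at 2.81 Å (0.25). At 51% of that stretch the path is not yet at its end: the energy there lies 36.5 kcal/mol above the minimum at the product end of the path. For the whole step the calculation gives a -21.4 kcal/mol reaction energy in electronic energy between the minima at the two ends of the path at B3LYP-D3(BJ)/ma-def2-SVP (with p functions on hydrogen) in a conductor-like polarizable continuum model of acetonitrile.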